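`CC(C)/[CH:4]=[S+:5]/[O-:7].FC(F)(F)[C:3]#[CH:8]>>CC(C)[C@H:4]1[S:5][O:7][C:3](C(F)(F)F)=[CH:8]1`

`Clc1ccccc1/[CH:4]=[S+:5]/[O-:7].FC(F)(F)[C:3]#[CH:8]>>FC(F)(F)[C:3]1=[CH:8][C@H:4](c2ccccc2Cl)[S:5][O:7]1`

Each of the two reactions drawn here, read from left to right, is a 1,3-dipolar cycloaddition of a sulfine (a thiocarbonyl oxide) to an alkyne.

Common to the isopropyl member and the 2-chlorophenyl member are the alkyne and the reacting core of the sulfine. The alkyne is terminal: C8 carries a hydrogen, and C3 carries a trifluoromethyl group. In the sulfine, C4 is doubly bonded to S5, which bears a formal positive charge, and S5 is singly bonded to O7, which bears a formal negative charge; C4 also carries one hydrogen. C4 and O7 are the two ends of this three-atom unit, and C8 and C3 are the two alkyne carbons that meet them. In both reactions two bonds form, C4-C8 and O7-C3, and in the drawing no bond breaks. C4-S5 drops to a single bond, and C8-C3 goes from a triple bond to a double bond. The one group that is changed is the substituent on C4: an isopropyl group in the isopropyl member, and in the 2-chlorophenyl member a benzene ring with a chlorine on the carbon adjacent to the point of attachment. This group is bonded directly to C4, an atom that gains a bond in the reaction. Each product is a neutral ring of five atoms running through C4, S5, O7, C3 and C8, and C4, bearing the changed group and a hydrogen, is a stereocentre there.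

The barriers are given at B3LYP-D3(BJ)/def2-SVP, in the gas phase, all of them; both kinds of energy are computed on one set of geometries, optimised at B3LYP-D3(BJ)/def2-SVP, with the harmonic frequencies from there; a gap is called only where it is larger than 1.0 kcal/mol; a barrier means, for both members, the height above the separated molecules; the free energies are for 298.15 K, each molecule taken as an ideal gas at 1 atm; the free energy, unlike the electronic energy, counts that two separate molecules give up free motion to reach one saddle point.

For the isopropyl member the barrier in electronic energy is 9.2 kcal/mol, for the 2-chlorophenyl member it is 7.9 kcal/mol: the 2-chlorophenyl member has the lower barrier, by 1.3 kcal/mol.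

The barriers in free energy are 22.1 kcal/mol for the isopropyl member and 20.3 kcal/mol for the 2-chlorophenyl member; the 2-chlorophenyl member's is the lower by 1.8 kcal/mol.

The isopropyl member's barrier moves by +12.9 kcal/mol from electronic energy to free energy, the 2-chlorophenyl member's by +12.4 kcal/mol; the gap, the 2-chlorophenyl member's barrier less the isopropyl member's, goes from -1.3 kcal/mol to -1.8 kcal/mol: a move of 0.5 kcal/mol.

Across 562 counted pairs of 457 reactions in this class, barriers move by 13.5 kcal/mol in the median, gaps by 0.4 kcal/mol, each taken without its sign; in eight of ten pairs the gap moves by 0.7 kcal/mol at most; counted over the 276 pairs whose gap is called in electronic energy: the same order in free energy in 221, the other order in none, too close to call in 55; this pair is one of those counted.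

With a further pair of the class in view, take the gap in electronic energy as the estimate of the gap in free energy, usually to within 0.7 kcal/mol; against a gap's 0.4 kcal/mol, a barrier's own median move is 13.5 kcal/mol: twice as much or more; what is counted is what the change of the kind of energy does to a pair's gap, not the error of the harmonic treatment.

This pair's gap moves by 0.5 kcal/mol, within the allowance of 0.7 kcal/mol; the 2-chlorophenyl member has the lower barrier in electronic energy and in free energy alike: the order holds.

How often such an estimate holds was counted on some computed cases of the class; for further cases it may hold less often.

A basis as small as def2-SVP describes oxidised sulfur poorly. With the geometries unchanged, a better level, ωB97M-V/def2-TZVP, gives electronic barriers of 19.2 kcal/mol for the isopropyl member and 16.4 kcal/mol for the 2-chlorophenyl member.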